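As drawn, the diene `[CH2:4]=[CH:3]/[CH:1]=[CH:6]/[N+](=O)[O-]` carries its nitro group on C6, one end of the diene, and its other end, C4, is a methylene end. The partner in the 4-fluorophenyl member is the aldehyde `[O:5]=[CH:8]Cc1ccc(F)cc1`, whose carbonyl carbon C8 bears one hydrogen and a methylene group and whose oxygen is O5. In the dimethylcarbamoyl member the aldehyde is `CN(C)C(=O)CC=O`, and the diene stays the same. With its reacting atoms labelled, the 4-fluorophenyl reaction is `O=[N+]([O-])/[CH:6]=[CH:1]/[CH:3]=[CH2:4].Fc1ccc(C[CH:8]=[O:5])cc1>>O=[N+]([O-])[C@@H:6]1[CH:1]=[CH:3][CH2:4][O:5][C@@H:8]1Cc1ccc(F)cc1`. C6-C8 and C4-O5 form, and C8-O5 drops to a single bond. C1-C3 rises to a double bond, while C6-C1 and C3-C4 drop to single bonds. The drawn product thus holds a ring of six atoms: C6, C1, C3, C4, O5 and C8. The one change lies outside that ring. The 4-fluorophenyl group or the dimethylcarbamoyl group stands on the methylene carbon bound to C8, next to a reacting atom and on none itself.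

The forecaster reasoned that the aldehyde would have to supply the electrons. The barrier was expected to respond to how willing O5 would be to give up electron density. The forecaster argued that the amide carbonyl would pull density from O5 by induction and blunt that push. The forecaster thought that the second carbonyl oxygen might feel repulsion near the nitro oxygens. The flat fluorinated ring should be roughly neutral toward the aldehyde, and it should offer a stabilizing contact with the diene that the amide could not match. The forecaster expected the 4-fluorophenyl member to have the lower barrier, and it guessed the size of the gap as well.

The level is ωB97M-V/def2-TZVP//B3LYP-D3(BJ)/def2-SVP in the gas phase, the energies are given in electronic energy and a barrier is counted from the separated molecules, unless something else is named. Each member's transition state is the endo one; the exo paths are not compared here. As to the two barriers, the blind forecast that the 4-fluorophenyl member would have the lower barrier holds: the barrier in electronic energy above the separated molecules at ωB97M-V/def2-TZVP//B3LYP-D3(BJ)/def2-SVP in the gas phase for the 4-fluorophenyl member, 20.7 kcal/mol, is lower than that for the dimethylcarbamoyl member, 22.1 kcal/mol. Set against each other in the calculation, the barrier in electronic energy above the separated molecules at ωB97M-V/def2-TZVP//B3LYP-D3(BJ)/def2-SVP in the gas phase of the 4-fluorophenyl member lies 1.4 kcal/mol below that of the dimethylcarbamoyl member. On the size of that difference, the blind forecast of 2.0 kcal/mol for the gap by which the 4-fluorophenyl member would lie below the other, both barriers taken in electronic energy above the separated molecules at ωB97M-V/def2-TZVP//B3LYP-D3(BJ)/def2-SVP in the gas phase, came out 0.6 kcal/mol too large, which counts as a hit.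

The varied group stands on the carbon next to C8. The next bond to ask about is C6-C8, and then C4-O5 at the other end of the new ring. By bond order is meant the Wiberg bond order in the IAO basis, at B3LYP-D3(BJ)/def2-SVP. For these two bonds, the two members are about the same in the C6-C8 distance, the C4-O5 distance, the share of its change in bond order that C6-C8 has made and the share of its change in bond order that C4-O5 has made, all at the transition state. C4-O5 and C6-C8 are about equally far along at the transition state of the dimethylcarbamoyl member. Placed on the path between the two sides of the reaction, the transition state is central in both members.

At the product end of the step, the reaction energy in electronic energy between the separate, relaxed molecules of the two sides at ωB97M-V/def2-TZVP//B3LYP-D3(BJ)/def2-SVP in the gas phase for the dimethylcarbamoyl member, -30.5 kcal/mol, is lower than that for the 4-fluorophenyl member, -27.5 kcal/mol. Last, at the level of the optimised geometries, the barrier in electronic energy above the separated molecules at B3LYP-D3(BJ)/def2-SVP in the gas phase for the 4-fluorophenyl member, 13.6 kcal/mol, is lower than that for the dimethylcarbamoyl member, 15.4 kcal/mol.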